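Question: in the reaction `C/[CH:4]=[N+:2](/C)[O-:5].FC(F)(F)[N:1]=[CH2:8]>>C[C@H:4]1[N:2](C)[O:5][N:1](C(F)(F)F)[CH2:8]1`, which atoms are joined on the product side, and which bonds of the reactants are gone?

Answer: on the left, C4 bears a methyl group and one hydrogen, N2 bears a methyl group and the formal positive charge, and O5 is bonded to N2 alone and bears the formal negative charge. In the other molecule, C8 is a methylene end and N1 bears the trifluoromethyl group.

The step drawn here, read from left to right, is a 1,3-dipolar cycloaddition of a nitrone to an imine. This way round is one of two ways in which these two partners could add; calculation alone does not settle which way such partners take in an experiment.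

The nitrone `C/[CH:4]=[N+:2](/C)[O-:5]` has a double bond between C4 and N2. The imine `FC(F)(F)[N:1]=[CH2:8]` has a double bond between C8 and N1. The product `C[C@H:4]1[N:2](C)[O:5][N:1](C(F)(F)F)[CH2:8]1` is one neutral molecule with a ring of five atoms. Two bonds form: C4-C8 joins the nitrone carbon to the methylene end of the imine, and O5-N1 joins the nitrone oxygen to the imine nitrogen. C4-N2 drops to a single bond, and C8-N1 drops to a single bond. Both formal charges are gone, and O5 stands between N2 and N1. C4 is a stereocentre in the product, drawn as one configuration.

Only the level of the energy changes: the geometries are those of B3LYP-D3(BJ)/def2-SVP; each reaction energy is taken between the separate, relaxed molecules of the two sides; the energies are electronic, in the gas phase. The reaction energy of this step is 2.1 kcal/mol at B3LYP-D3(BJ)/def2-SVP, 0.5 kcal/mol at ωB97M-V/def2-TZVP: a shift of -1.6 kcal/mol. Over 73 counted steps of this class, the same change of level shifts the reaction energy by -2.9 kcal/mol in the median, by -5.4 kcal/mol to -1.5 kcal/mol in eight of ten; not among those counted, this step lies inside that span. As to a further step of the class, the class's rule gives its reaction energy at ωB97M-V/def2-TZVP as the one at B3LYP-D3(BJ)/def2-SVP less 2.9 kcal/mol, usually to within 2.5 kcal/mol, as far as that span reaches from the median; such a margin covers the move from one level to the other and says nothing of the error left at the second. On this step: 2.1 kcal/mol less 2.9 kcal/mol gives -0.8 kcal/mol, where ωB97M-V/def2-TZVP gives 0.5 kcal/mol, a gap of 1.3 kcal/mol, inside the margin.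

How often such an estimate holds was counted on some computed cases of the class; for further cases it may hold less often.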